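`CC[CH:7]=[N+:3]=[N-:1].COB(OC)[C:8]#[CH:6]`

We start with the bonds, colleagues. C7-C8 forms and N1-C6 forms, and these are the two new bonds of the step. The partners are `CC[CH:7]=[N+:3]=[N-:1]` and `COB(OC)[C:8]#[CH:6]`. In the one, C7 carries the ethyl group and is joined to N3, which is joined to the terminal N1. In the other, C8 carries the boron with its two methoxy groups, and C6 is the end that bears hydrogen. We join C7 to C8 and N1 to C6 and arrive at `CC[C@H:7]1[N:3]=[N:1][CH:6]=[C:8]1B(OC)OC`. Along the way C7-N3 drops to a single bond, and the triple bond C8-C6 is left as a double bond. At the saddle point the reacting atoms N1, N3, C7, C8 and C6 form a ring of five atoms.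

Now we need an energy scale, and we fix our convention: energies are given in electronic energy at B3LYP-D3(BJ)/def2-SVP in the gas phase, unless something else is named, and a barrier is counted from the complex of the two partners. The saddle point and the minima on both sides of it are optimised there, and every other level is a single point on those structures. How high is the climb out of the complex? For the geometry's own level we write down a barrier in electronic energy above the complex of the two partners at B3LYP-D3(BJ)/def2-SVP in the gas phase that comes to 15.5 kcal/mol. What lies at the other end of the path? There the calculation finds a -46.0 kcal/mol reaction energy in electronic energy between the minima at the two ends of the path at B3LYP-D3(BJ)/def2-SVP in the gas phase.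

How far does the barrier differ once we change the level? We keep the same name and take the other basis set, and we get a barrier in electronic energy above the complex of the two partners at B3LYP-D3(BJ)/def2-TZVP//B3LYP-D3(BJ)/def2-SVP in the gas phase that comes to 16.2 kcal/mol. As for the shift, set against B3LYP-D3(BJ)/def2-SVP, B3LYP-D3(BJ)/def2-TZVP//B3LYP-D3(BJ)/def2-SVP moves the barrier, counted from the complex of the two partners, by 0.7 kcal/mol, which counts as about the same, both in electronic energy in the gas phase. The next name on the board yields a barrier in electronic energy above the complex of the two partners at M06-2X/def2-TZVP//B3LYP-D3(BJ)/def2-SVP in the gas phase that comes to 19.0 kcal/mol. Here set against B3LYP-D3(BJ)/def2-SVP, M06-2X/def2-TZVP//B3LYP-D3(BJ)/def2-SVP raises the barrier, counted from the complex of the two partners, by 3.5 kcal/mol, both in electronic energy in the gas phase. Then we have a barrier in electronic energy above the complex of the two partners at PBE0-D3(BJ)/def2-TZVP//B3LYP-D3(BJ)/def2-SVP in the gas phase that comes to 14.1 kcal/mol. For this one, set against B3LYP-D3(BJ)/def2-SVP, PBE0-D3(BJ)/def2-TZVP//B3LYP-D3(BJ)/def2-SVP lowers the barrier, counted from the complex of the two partners, by 1.4 kcal/mol, both in electronic energy in the gas phase. One level remains, and it comes with a barrier in electronic energy above the complex of the two partners at ωB97M-V/def2-TZVP//B3LYP-D3(BJ)/def2-SVP in the gas phase that comes to 17.5 kcal/mol. In its case, set against B3LYP-D3(BJ)/def2-SVP, ωB97M-V/def2-TZVP//B3LYP-D3(BJ)/def2-SVP raises the barrier, counted from the complex of the two partners, by 2.0 kcal/mol, both in electronic energy in the gas phase.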